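The bonds to be made and broken stand in the drawn reaction, `O=[N+]([O-])/[CH:2]=[CH:1]\[CH2:4][O:6][C:9](C(F)(F)F)=[NH:8]>>O=[N+]([O-])[C@@H:2]([NH:8][C:9](C(F)(F)F)=[O:6])[CH:1]=[CH2:4]`: N8-C2 forms and O6-C4 breaks. The drawing also shows that C9-O6 rises to a double bond and N8-C9 drops to a single bond. In the chain, C1-C2 drops to a single bond and C4-C1 rises to a double bond. C2 carries the nitro group on both sides of the arrow, and C9 carries the trifluoromethyl group. As drawn, from left to right, this step is a [3,3]-sigmatropic rearrangement of an allylic imidate to an amide (the Overman type).

Where do the structures for this step come from? The saddle point and the minima on both sides were optimised at B3LYP-D3(BJ)/def2-SVP, and every other level named here is a single point on those structures. At the saddle point, N8, C2, C1, C4, O6 and C9 form a ring of six atoms in the chair shape.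

What does a change of level do to the barrier while the structures stay as they are? And what happens to the reaction energy? Here the level is B3LYP-D3(BJ)/def2-SVP in the gas phase, energies are told in electronic energy and a barrier is measured from the reactant at its lowest located minimum, save where something else is named.

What happens when only one part of the level changes? The first level to try keeps the basis set of the optimisation. Going from B3LYP-D3(BJ)/def2-SVP to B3LYP/def2-SVP//B3LYP-D3(BJ)/def2-SVP, in electronic energy in the gas phase, raises the barrier, counted from the reactant at its lowest located minimum, by 3.6 kcal/mol. The next one keeps the functional of the optimisation and takes another basis set. Going from B3LYP-D3(BJ)/def2-SVP to B3LYP-D3(BJ)/6-31G(d)//B3LYP-D3(BJ)/def2-SVP, in electronic energy in the gas phase, moves the barrier, counted from the reactant at its lowest located minimum, by 0.6 kcal/mol: the two values count as about the same.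

What happens with other functionals? Three further levels bring one each. The first of them also carries a new basis set. Going from B3LYP-D3(BJ)/def2-SVP to M06-2X/6-311+G(d,p)//B3LYP-D3(BJ)/def2-SVP, in electronic energy in the gas phase, raises the barrier, counted from the reactant at its lowest located minimum, by 5.9 kcal/mol. The second carries another new basis set. Going from B3LYP-D3(BJ)/def2-SVP to ωB97M-V/def2-TZVP//B3LYP-D3(BJ)/def2-SVP, in electronic energy in the gas phase, raises the barrier, counted from the reactant at its lowest located minimum, by 5.6 kcal/mol. The third returns to the basis set of the optimisation. Going from B3LYP-D3(BJ)/def2-SVP to ωB97X-D/def2-SVP//B3LYP-D3(BJ)/def2-SVP, in electronic energy in the gas phase, raises the barrier, counted from the reactant at its lowest located minimum, by 6.2 kcal/mol.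

What, then, are the barriers themselves, level by level? One set of structures, the saddle point and the minima on both sides as optimised at B3LYP-D3(BJ)/def2-SVP, gives a barrier in electronic energy above the reactant at its lowest located minimum in the gas phase of 36.5 kcal/mol at B3LYP-D3(BJ)/def2-SVP, 40.1 kcal/mol at B3LYP/def2-SVP, 35.9 kcal/mol at B3LYP-D3(BJ)/6-31G(d), 42.4 kcal/mol at M06-2X/6-311+G(d,p), 42.1 kcal/mol at ωB97M-V/def2-TZVP and 42.7 kcal/mol at ωB97X-D/def2-SVP.

Now the energy of the whole step, in the same order of levels. For the geometry's own level, the step has a reaction energy of -18.3 kcal/mol at B3LYP-D3(BJ)/def2-SVP in the gas phase, in electronic energy, between the reactant and the product, each at its lowest located minimum. Next stand a reaction energy of -17.6 kcal/mol at B3LYP/def2-SVP//B3LYP-D3(BJ)/def2-SVP in the gas phase, in electronic energy, between the reactant and the product, each at its lowest located minimum and a reaction energy of -15.8 kcal/mol at B3LYP-D3(BJ)/6-31G(d)//B3LYP-D3(BJ)/def2-SVP in the gas phase, in electronic energy, between the reactant and the product, each at its lowest located minimum. The three further levels give a reaction energy of -15.8 kcal/mol at M06-2X/6-311+G(d,p)//B3LYP-D3(BJ)/def2-SVP in the gas phase, in electronic energy, between the reactant and the product, each at its lowest located minimum, a reaction energy of -16.6 kcal/mol at ωB97M-V/def2-TZVP//B3LYP-D3(BJ)/def2-SVP in the gas phase, in electronic energy, between the reactant and the product, each at its lowest located minimum and a reaction energy of -19.7 kcal/mol at ωB97X-D/def2-SVP//B3LYP-D3(BJ)/def2-SVP in the gas phase, in electronic energy, between the reactant and the product, each at its lowest located minimum.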